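In `CCO[C@@H:2]1[C:1](=O)[C:3](OC)=[C:4]1OC` the carbonyl carbon C1 stands in a four-membered ring between C2 and C3. C2 carries a hydrogen and an ethoxy group, C3 and C4 carry one methoxy group each, and C3 and C4 share the ring double bond. The drawn product is `CCO/[CH:2]=[C:4](\OC)[C:3](OC)=[C:1]=O`. C2 keeps its hydrogen and its ethoxy group, C3 and C4 keep their methoxy groups, C1 keeps its oxygen, and no ring remains. Going from one drawing to the other, C1-C2 breaks, C1-C3 rises to a double bond, C4-C2 rises to a double bond, and C3-C4 drops to a single bond. As drawn, from left to right, this step is an electrocyclic ring opening of a cyclobutenone to a vinylketene.

How high is the barrier of this step, how does its value move from one kind of energy to the next, and from which point is it counted? Energies are given in electronic energy at ωB97M-V/def2-TZVP//B3LYP-D3(BJ)/def2-SVP in the gas phase and a barrier is counted from the reactant at its lowest located minimum, unless something else is named. The calculation finds a barrier that comes to 28.9 kcal/mol above the reactant at its lowest located minimum, in electronic energy at ωB97M-V/def2-TZVP//B3LYP-D3(BJ)/def2-SVP in the gas phase. Zero-point energy is the next thing to enter. Going from electronic energy to electronic energy with zero-point energy at B3LYP-D3(BJ)/def2-SVP in the gas phase lowers the barrier, counted from the reactant at its lowest located minimum, by 1.3 kcal/mol. The step then shows a barrier that comes to 27.6 kcal/mol above the reactant at its lowest located minimum, in electronic energy with zero-point energy at ωB97M-V/def2-TZVP//B3LYP-D3(BJ)/def2-SVP in the gas phase. Going from electronic energy to enthalpy at B3LYP-D3(BJ)/def2-SVP in the gas phase lowers the barrier, counted from the reactant at its lowest located minimum, by 1.4 kcal/mol. The corresponding value is a barrier that comes to 27.5 kcal/mol above the reactant at its lowest located minimum, in enthalpy at ωB97M-V/def2-TZVP//B3LYP-D3(BJ)/def2-SVP in the gas phase.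

Free energy is the following kind, and the step has a barrier that comes to 28.2 kcal/mol above the reactant at its lowest located minimum, in free energy (harmonic, 1 atm) at ωB97M-V/def2-TZVP//B3LYP-D3(BJ)/def2-SVP in the gas phase. Going from electronic energy to free energy (harmonic, 1 atm) at B3LYP-D3(BJ)/def2-SVP in the gas phase moves the barrier, counted from the reactant at its lowest located minimum, by 0.7 kcal/mol: the two values count as about the same. The treatment of low modes after Grimme gives each vibration an entropy between that of a harmonic oscillator and that of a free rotor, the closer to the rotor the softer the vibration, while zero-point energy and enthalpy stay harmonic. With this treatment the step shows a barrier that comes to 27.9 kcal/mol above the reactant at its lowest located minimum, in free energy (low modes after Grimme, 1 atm) at ωB97M-V/def2-TZVP//B3LYP-D3(BJ)/def2-SVP in the gas phase. Going from electronic energy to free energy (low modes after Grimme, 1 atm) at B3LYP-D3(BJ)/def2-SVP in the gas phase moves the barrier, counted from the reactant at its lowest located minimum, by 1.0 kcal/mol: the two values count as about the same. The standard state is the last setting on the way. The harmonic treatment then yields a barrier that comes to 28.2 kcal/mol above the reactant at its lowest located minimum, in free energy (harmonic, 1 M) at ωB97M-V/def2-TZVP//B3LYP-D3(BJ)/def2-SVP in the gas phase. The treatment of low modes yields a barrier that comes to 27.9 kcal/mol above the reactant at its lowest located minimum, in free energy (low modes after Grimme, 1 M) at ωB97M-V/def2-TZVP//B3LYP-D3(BJ)/def2-SVP in the gas phase.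

One molecule stands on the reactant side, so no complex of two partners enters the count. The path does have a minimum at its reactant end, and that minimum is a starting point of its own. Counted from there, the step shows a barrier that comes to 28.3 kcal/mol above the minimum at the reactant end of the path, in electronic energy at ωB97M-V/def2-TZVP//B3LYP-D3(BJ)/def2-SVP in the gas phase.

Where does the step lead? The step carries an 18.9 kcal/mol reaction energy between the minima at the two ends of the path, in electronic energy at ωB97M-V/def2-TZVP//B3LYP-D3(BJ)/def2-SVP in the gas phase. It also carries a 15.6 kcal/mol reaction energy between the minima at the two ends of the path, in electronic energy at B3LYP-D3(BJ)/def2-SVP in the gas phase.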